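The first thought on seeing `[CH2:5]=[N+:8]=[N-:4].c1cncc([C:7]#[CH:3])c1>>c1cncc([C:7]2=[CH:3][N:4]=[N:8][CH2:5]2)c1` goes to which end of one molecule meets which end of the other. The step drawn here, read from left to right, is a 1,3-dipolar cycloaddition of a diazo compound to an alkyne. Partner A is `[CH2:5]=[N+:8]=[N-:4]`, which bears N4, C5 and N8, and partner B is `[CH:3]#[C:7]c1cccnc1`, which bears C3 and C7. Two bonds must form, C5-C7 and N4-C3, and the product is a five-membered ring that carries the pyridine ring on C7 and a hydrogen on C3.

The forecaster reasoned that partner A would act as a nucleophilic dipole with the largest coefficient of its highest occupied orbital on C5. It reasoned, probably mistakenly, that the pyridine ring would polarise partner B and leave C7 as the more electrophilic of the two alkyne carbons, a role that such a ring normally gives to the far carbon, C3. The forecaster concluded that C5 should pair with C7 and that this match should put the carbon-carbon bond clearly in front. At the transition state C5-C7 was expected at a moderately short distance, and N4-C3 was expected to be still quite long. The forecaster argued that the pyridine ring should narrow the gap between the filled orbital of the dipole and the empty orbital of the alkyne, and that this should pull the barrier down. It expected the aryl group beside C7 and the onset of lost conjugation with the ring to work the other way. A single estimate of the barrier was expected to weigh these effects against each other. The forecaster pictured both new bonds at distances well beyond their final lengths and a dipole that had only begun to bend. It inferred from that picture and from an exothermic reaction that the transition state should be early.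

Here the level is ωB97M-V/def2-TZVP//B3LYP-D3(BJ)/def2-SVP in the gas phase, energies are told in electronic energy and a barrier is measured from the separated molecules, save where something else is named. The path runs in one stage. A first figure for the climb is a 14.5 kcal/mol barrier at B3LYP-D3(BJ)/def2-SVP in the gas phase, in electronic energy, above the separated molecules. The figure that carries the comparison is a 17.5 kcal/mol barrier at ωB97M-V/def2-TZVP//B3LYP-D3(BJ)/def2-SVP in the gas phase, in electronic energy, above the separated molecules. The blind forecast of 19.0 kcal/mol for the barrier in electronic energy above the separated molecules at ωB97M-V/def2-TZVP//B3LYP-D3(BJ)/def2-SVP in the gas phase turned out 1.5 kcal/mol too high, which counts as a hit. The partners reach that saddle point at a cost: the electronic distortion energy of partner B at B3LYP-D3(BJ)/def2-SVP in the gas phase, 11.0 kcal/mol, is smaller than that of partner A, 17.0 kcal/mol. Set against this cost is an electronic interaction energy of -13.6 kcal/mol between the two distorted partners at the transition state at B3LYP-D3(BJ)/def2-SVP in the gas phase. The step as a whole comes with a -56.3 kcal/mol reaction energy at ωB97M-V/def2-TZVP//B3LYP-D3(BJ)/def2-SVP in the gas phase, in electronic energy, between the separate, relaxed molecules of the two sides.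

The geometry of the saddle point comes next. The optimised structure has C5-C7 at 2.26 Å at the transition state. The forecast of 2.22 Å for C5-C7 turned out 0.04 Å too short, which counts as a hit. For the nitrogen-carbon bond the same structure has N4-C3 at 2.29 Å. The forecast of 2.62 Å for N4-C3 turned out 0.33 Å too long. The finished ring has C5-C7 at 1.50 Å at the product end of the path and N4-C3 at 1.42 Å.

How far these two bonds have come is a question of bond order, and charges are IAO charges and bond orders are Wiberg bond orders in the IAO basis, at B3LYP-D3(BJ)/def2-SVP. Read that way, the saddle point shows a bond order of 0.30 for C5-C7 at the transition state and a bond order of 0.28 for N4-C3. Within the old frameworks of the partners it shows a bond order of 1.33 for C5-N8, a bond order of 2.51 for C7-C3 and a bond order of 2.29 for N8-N4. C5-C7 has covered 29% of the way to its product bond order, and N4-C3 has covered 24% of the way to its product bond order. On average the two forming bonds stand at 27% of their change in bond order. The calculation assigns a synchronicity of 0.90 at the transition state. The blind forecast that the transition state would be early holds: the transition state is early.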